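`CS[C:8]([O:9][C@@H:1](CC(=O)C(F)(F)F)[CH2:3]C)=[S:6]`

Study notes, reading off the drawing first. C1 carries O9, C3 and a methylene group that runs on to a ketone with a trifluoromethyl group. C3 carries a methyl group and H3. O9 joins C1 to C8, and C8 holds S6 as a double bond alongside a methylthio group. S6 and H3 are the two ends of the chain S6, C8, O9, C1, C3, H3.

The step as drawn: `CS[C:8]([O:9][C@@H:1](CC(=O)C(F)(F)F)[CH2:3]C)=[S:6]>>C/[CH:3]=[CH:1]\CC(=O)C(F)(F)F.CS[C:8](=[O:9])[SH:6]`. The step drawn here, read from left to right, is a Chugaev elimination.

Reading across the arrow, H3 moves from C3 to S6: H3-S6 forms, H3-C3 breaks, and C1-O9 breaks as well. C3-C1 rises to a double bond, O9-C8 rises to a double bond, and C8-S6 drops to a single bond. The ketone, the trifluoromethyl group, the methyl group on C3 and the methylthio group on C8 are drawn alike on both sides. At the transition state the reacting atoms form a ring of six atoms. Open for now: where that transition state lies, how high the climb is, and whether the bonds change together or one after the other.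

Here the level is B3LYP-D3(BJ)/def2-SVP in the gas phase, energies are told in electronic energy and a barrier is measured from the minimum at the reactant end of the path, save where something else is named. The charges are IAO charges and the bond orders are of Wiberg's kind, in the IAO basis.

Three bonds to watch along the way: H3-S6, H3-C3 and C1-O9. 1% into the stretch of the path in which the bonds change, the electronic energy at B3LYP-D3(BJ)/def2-SVP in the gas phase stands at 19.2 kcal/mol above the minimum at the reactant end of the path; H3-S6 is 2.30 Å long (bond order 0.04), H3-C3 is 1.10 Å long (0.89), C1-O9 is 1.58 Å long (0.80).

Same bonds at the next point: H3-S6, H3-C3, C1-O9. 50% into that stretch the energy stands at 32.6 kcal/mol; H3-S6 is 1.96 Å long (bond order 0.20), H3-C3 is 1.17 Å long (0.69), C1-O9 is 2.03 Å long (0.37). The point at 50% of that stretch is not the path's end: its energy stands 31.3 kcal/mol above the minimum at the product end of the path. The step has a reaction energy that comes to 1.3 kcal/mol between the minima at the two ends of the path, in electronic energy at B3LYP-D3(BJ)/def2-SVP in the gas phase.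

Where does the transition state lie? The transition state is reached at 54% of the stretch of the path in which the bonds change. How high is the climb to it? The calculation gives a barrier of 32.7 kcal/mol above the minimum at the reactant end of the path, in electronic energy at B3LYP-D3(BJ)/def2-SVP in the gas phase, and beside it stands a barrier of 39.4 kcal/mol above the minimum at the reactant end of the path, in electronic energy at ωB97M-V/def2-TZVP//B3LYP-D3(BJ)/def2-SVP in the gas phase. The path runs in one stage.

How far have the three bonds gone in bond order at the transition state? At the transition state the three forming and breaking bonds stand, on average, at 40% of their change in bond order; under 40% counts as early and over 60% as late, so it is central; the per cent of the stretch measures something else, the place on the way. Which has come further there, C1-O9 or H3-S6? C1-O9 is further along than H3-S6 at the transition state. And C1-O9 or H3-C3? At the transition state, H3-C3 is less advanced than C1-O9.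

Do the bonds change together or one after the other? Along the path C1-O9 changes before H3-C3, and along the path H3-S6 lags behind C1-O9. And the two bonds at H3? Along the path H3-C3 and H3-S6 change together.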